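Start with the atoms that will have to meet. In `c1csc([C:6]#[N+:7][O-:5])c1`, C6 carries the thiophene ring and is triply bonded to N7; N7 bears the formal plus charge and its neighbour O5 the formal minus charge. In `COC[C:2]#[CH:3]`, C2 carries the methoxymethyl group and C3 carries a hydrogen. The whole change, as drawn, is `c1csc([C:6]#[N+:7][O-:5])c1.COC[C:2]#[CH:3]>>COC[c:2]1[c:6](-c2cccs2)[n:7][o:5][cH:3]1`. As drawn, from left to right, this step is a 1,3-dipolar cycloaddition of a nitrile oxide to an alkyne. Two bonds form, C6-C2 and O5-C3, and the product holds a ring of five atoms: C2, C3, O5, N7 and C6.

What has to be known before anyone quotes "the barrier" of this step? From which zero is it counted? What kind of energy is being counted? How many different numbers can claim that name for a single saddle point?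

One convention has to be fixed at the outset: unless something else is named, an energy here is an electronic energy at ωB97M-V/def2-TZVP on geometries from B3LYP-D3(BJ)/def2-SVP in the gas phase and a barrier is counted from the separated molecules. On that footing the calculation gives a 13.6 kcal/mol barrier above the separated molecules, in electronic energy at ωB97M-V/def2-TZVP//B3LYP-D3(BJ)/def2-SVP in the gas phase.

That number is a bare electronic energy, and a sceptic asks what each further term does to it. Zero-point energy is the first term to examine. The step then shows a 14.1 kcal/mol barrier above the separated molecules, in electronic energy with zero-point energy at ωB97M-V/def2-TZVP//B3LYP-D3(BJ)/def2-SVP in the gas phase.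

The enthalpy of activation is the enthalpy of the saddle point minus the enthalpy of the separated molecules. Its value for this step is a 13.8 kcal/mol barrier above the separated molecules, in enthalpy at ωB97M-V/def2-TZVP//B3LYP-D3(BJ)/def2-SVP in the gas phase.

What happens once free energy is the quantity in question? The harmonic treatment yields a 26.2 kcal/mol barrier above the separated molecules, in free energy (harmonic, 1 atm) at ωB97M-V/def2-TZVP//B3LYP-D3(BJ)/def2-SVP in the gas phase. Does the handling of the low modes matter? Grimme's treatment of them yields a 27.4 kcal/mol barrier above the separated molecules, in free energy (low modes after Grimme, 1 atm) at ωB97M-V/def2-TZVP//B3LYP-D3(BJ)/def2-SVP in the gas phase.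

One choice is still open, the standard state, and a free energy means little until it is named. The other standard state brings a 24.3 kcal/mol barrier above the separated molecules, in free energy (harmonic, 1 M) at ωB97M-V/def2-TZVP//B3LYP-D3(BJ)/def2-SVP in the gas phase. With the low modes after Grimme, that same standard state brings a 25.5 kcal/mol barrier above the separated molecules, in free energy (low modes after Grimme, 1 M) at ωB97M-V/def2-TZVP//B3LYP-D3(BJ)/def2-SVP in the gas phase.

All of these describe one and the same saddle point. What remains to be asked is where the step leads.

The step ends with a reaction energy that comes to -79.4 kcal/mol between the minima at the two ends of the path, in electronic energy at ωB97M-V/def2-TZVP//B3LYP-D3(BJ)/def2-SVP in the gas phase.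

The geometry method reports a reaction energy that comes to -74.1 kcal/mol between the minima at the two ends of the path, in electronic energy at B3LYP-D3(BJ)/def2-SVP in the gas phase.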